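In `[CH2:5]=[CH2:1].O[CH:8]([OH:4])[CH3:2]>>O[CH:8]=[O:4].[CH3:5][CH2:1][CH3:2]`, the bonds to be made are C5-H4 and C1-C2, and the bonds to be broken are H4-O4 and C2-C8. A carbon-carbon bond forms, a carbon-hydrogen bond forms, a carbon-carbon bond breaks, a hydrogen-oxygen bond breaks, a carbon-oxygen single bond becomes a double bond and a carbon-carbon double bond becomes a single bond: this pattern the step shares with the other members of its class, steps that start from two molecules, all from a public data set, all recomputed at one level. For the class it counts which bonds change and which of them share an atom, nothing else in the molecules; no member has more than 10 non-hydrogen atoms.

What are the two molecules? One is ethene, with C1 and C5 as its two methylene ends, joined by a double bond, each bearing two hydrogens. The other is ethane-1,1-diol: C8 bears the methyl carbon C2, the hydroxyl oxygen O4 with its hydrogen H4, a second hydroxyl group and one hydrogen.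

Which partner does each atom exchange? H4 is bonded to O4 in the reactant and to C5 in the product. C2 is bonded to C8 in the reactant and to C1 in the product. C1-C5 drops to a single bond, and C8-O4 rises to a double bond.

What is new in the products? One is formic acid, in which C8 bears a double bond to O4. The other is propane, a chain of three carbons with C1 in the middle, C2 at one end and C5 at the other, where C5 is a methyl end bearing the former H4.

What do the reacting atoms form at the saddle point? They form a ring of six atoms: C5, C1, C2, C8, O4 and H4.

In this class two molecules meet at the saddle point; its barriers here are measured from the separated molecules, at B3LYP-D3(BJ)/def2-SVP, gas phase, on that level's own geometries and harmonic frequencies. A barrier with zero-point energy is the electronic barrier plus the change in the energy that vibrations retain at absolute zero. A correction of -3.3 kcal/mol leads from this step's barrier of 73.1 kcal/mol in electronic energy to 69.8 kcal/mol with zero-point energy. 67 steps of the class are counted: their median correction is -2.2 kcal/mol, and four of five run from -3.3 kcal/mol to -1.3 kcal/mol; this step's correction lies at the lower end of that range. An estimate for a further step of the class: its electronic barrier with 2.2 kcal/mol taken off, give or take 1.1 kcal/mol; at least four counted steps in five bear that out. On this step the rule predicts 70.9 kcal/mol, the calculation finds 69.8 kcal/mol, 1.1 kcal/mol away, inside the margin. With the geometries unchanged, a better level, ωB97M-V/def2-TZVP, gives this step an electronic barrier of 84.5 kcal/mol.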